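The bonds to be made and changed can be read from the labels in `CO[c:4]1[cH:2][cH:5]o[cH:1]1.COC[CH:8]=[O:9]>>COC[C@@H:8]1[C@H:1]2O[C@H:5]([CH:2]=[C:4]2OC)[O:9]1`. As drawn, from left to right, this step is a hetero-Diels-Alder reaction of a diene with a heterodienophile.

Two bonds form: C1-C8 and C5-O9. Each joins one end of the diene to one end of the heterodienophile. The diene `CO[c:4]1[cH:2][cH:5]o[cH:1]1` is a furan, a ring of five atoms, with the ring oxygen standing between C1 and C5. These two ring carbons are the ends of the diene, and each carries one hydrogen. C4 carries the methoxy group and is bonded to C1 and C2. C2 carries one hydrogen and is bonded to C5. The methoxy group therefore stands on the ring carbon next to C1, and C5 has a plain hydrogen-bearing carbon as its neighbour.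

The heterodienophile `COC[CH:8]=[O:9]` is methoxyacetaldehyde. C8 is the aldehyde carbon, with one hydrogen and a methoxymethyl group, and O9 is the carbonyl oxygen, bonded to C8 alone. So carbon meets carbon at C1-C8, and carbon meets oxygen at C5-O9.

In the same step, C1-C4 drops to a single bond, C2-C5 drops to a single bond, and C4-C2 rises to a double bond. C8-O9 drops to a single bond as well.

The product `COC[C@H:8]1[O:9][C@H:5]2[CH:2]=[C:4](OC)[C@@H:1]1O2` has a new six-membered ring of C1, C8, O9, C5, C2 and C4, and the old furan oxygen bridges C1 and C5 across it. C1, C5 and C8 are drawn as stereocentres, each keeping its hydrogen, and the methoxy group stays on C4.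

Barriers from the separated molecules, in electronic energy, in the gas phase, on geometries optimised at B3LYP-D3(BJ)/def2-SVP. The barrier of this step: 21.6 kcal/mol at B3LYP/def2-SVP; 14.2 kcal/mol at B3LYP-D3(BJ)/def2-SVP; the move, -7.4 kcal/mol. Eight of ten of the 638 steps of its class computed alike show a move between -8.9 kcal/mol and -6.0 kcal/mol, with a median of -7.2 kcal/mol: this step lies inside that span. The barrier at B3LYP/def2-SVP with the class's median added came within 1.7 kcal/mol of the barrier at B3LYP-D3(BJ)/def2-SVP in eight of ten or more of these steps: allow for as much on a next step of the class. For this step the sum is 14.4 kcal/mol and the barrier at B3LYP-D3(BJ)/def2-SVP 14.2 kcal/mol: 0.2 kcal/mol apart, within the allowance.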